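Which bonds have to be made and broken in `CC(=O)[CH:8]=[N+:1]=[N-:5].CS/[CH:7]=[CH:9]/C>>CS[C@@H:7]1[N:5]=[N:1][C@@H:8](C(C)=O)[C@H:9]1C`? C8-C9 and N5-C7 have to be made: two new bonds, each joining one reactant to the other. No bond is cut outright. C8-N1 drops to a single bond and C9-C7 drops to a single bond, and every atom of both reactants stands in the product.

Where do these atoms sit in the reactants? In the diazo compound `CC(=O)[CH:8]=[N+:1]=[N-:5]`, C8 carries a hydrogen and the acetyl group and is joined by a double bond to N1. N1 bears a formal plus charge, and the terminal atom N5, bound to it, bears a formal minus charge. In the alkene `C/[CH:9]=[CH:7]/SC`, C7 carries a hydrogen and the methylthio group, C9 carries a hydrogen and the methyl group, and the two groups stand trans across C9-C7.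

Which end meets which? The terminal nitrogen N5 bonds to C7, the carbon that bears sulfur, and C8 bonds to C9, the carbon that bears the methyl group. The product `CS[C@@H:7]1[N:5]=[N:1][C@@H:8](C(C)=O)[C@H:9]1C` is a ring of five atoms, running C7, N5, N1, C8, C9. The formal charges are gone, and N1 and N5 stand in that ring joined by a double bond. C7, C8 and C9 are stereocentres as drawn. The acetyl group and the methylthio group keep their bonds to C8 and C7.

What shape does the saddle point take? In the transition state the acetyl carbonyl group is s-trans to the reacting C8-N1 bond, and there the reacting atoms form a ring of five atoms.

How high is that saddle point?

Energies are electronic, at B3LYP-D3(BJ)/def2-SVP; the barrier is counted from the complex of the two partners; each number in a solvent rests on single points at the gas-phase geometries and is set against the gas phase; 0.5 kcal/mol or less counts as about the same. The calculation gives this step a barrier of 24.0 kcal/mol in the gas phase.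

In acetonitrile the conductor-like model raises the barrier by 0.3 kcal/mol and SMD lowers it by 0.4 kcal/mol: both count as about the same as in the gas phase. In toluene the conductor-like model raises the barrier by 0.1 kcal/mol and SMD lowers it by 0.5 kcal/mol: both count as about the same as in the gas phase. Between the two solvents in the conductor-like model the barrier differs by 0.2 kcal/mol, which counts as about the same.

By charge is meant the IAO charge. The labelled atoms are C8, N1 and N5 of the diazo compound and C7 and C9 of the alkene; at them C8-C9 and N5-C7 form, C8-N1 and C9-C7 drop to a single bond, and N1-N5 is drawn double on both sides. Signs aside, the labelled atoms bear 0.26 e less charge at the transition state than at the reactant end of the path. Take 100 steps computed alike whose labelled atoms bear over 0.10 e less charge, signs aside, at the transition state: acetonitrile in the conductor-like model lowers the barrier in 31 of them, leaves it about the same in 36 and raises it in 33; this step is among the 36 with about the same barrier; in SMD acetonitrile leaves this step's barrier about the same.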